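Two bonds have to break in `COC(=O)[C:1]1=[C:4](C(=O)OC)[CH2:5][C:6](=[O:7])[CH2:2]1>>COC(=O)[C:1]([C:4](C(=O)OC)=[CH2:5])=[CH2:2].[C-:6]#[O+:7]`: C5-C6 and C2-C6. No new bond forms as drawn. Both broken bonds belong to the five-membered ring C1, C4, C5, C6, C2, and both end at the carbonyl carbon C6, which sits between the methylene carbons C2 and C5. Each ester group stands on one carbon of the ring double bond C1-C4.

The remaining changes are changes of bond order. C5-C4 rises to a double bond, C1-C2 rises to a double bond, and C4-C1 drops to a single bond. C6-O7 is a double bond in the ring and a triple bond in the small product. So C6 and O7 leave as one molecule, and the four remaining ring carbons form an open chain with two double bonds.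

The step drawn here, read from left to right, is a cheletropic loss of carbon monoxide from a cyclic ketone to a diene.

The saddle point and the minima on both sides were optimised at B3LYP-D3(BJ)/def2-SVP in the gas phase, and every other level here is a single point on those geometries.

How high is the barrier at the level of the geometry? Energies are given in electronic energy at B3LYP-D3(BJ)/def2-SVP in the gas phase, unless something else is named, and a barrier is counted from the reactant at its lowest located minimum. On that footing, the step has a barrier of 52.9 kcal/mol in electronic energy above the reactant at its lowest located minimum at B3LYP-D3(BJ)/def2-SVP in the gas phase.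

What do the single points give for this saddle point? Taken one after another, they start with a barrier of 52.8 kcal/mol in electronic energy above the reactant at its lowest located minimum at B3LYP/6-31G(d)//B3LYP-D3(BJ)/def2-SVP in the gas phase. Next comes a barrier of 53.2 kcal/mol in electronic energy above the reactant at its lowest located minimum at M06-2X/6-31G(d)//B3LYP-D3(BJ)/def2-SVP in the gas phase. Beside it stands a barrier of 51.8 kcal/mol in electronic energy above the reactant at its lowest located minimum at M06-2X/6-311+G(d,p)//B3LYP-D3(BJ)/def2-SVP in the gas phase. Two levels remain, and the step has a barrier of 56.8 kcal/mol in electronic energy above the reactant at its lowest located minimum at PBE0-D3(BJ)/def2-TZVP//B3LYP-D3(BJ)/def2-SVP in the gas phase. The last of them gives a barrier of 58.0 kcal/mol in electronic energy above the reactant at its lowest located minimum at ωB97X-D/def2-TZVP//B3LYP-D3(BJ)/def2-SVP in the gas phase.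

What separates the ring ketone from the diene and carbon monoxide once both sides have relaxed? For the level of the geometry, the calculation has a reaction energy in electronic energy between the separate, relaxed molecules of the two sides at B3LYP-D3(BJ)/def2-SVP in the gas phase that comes to 30.0 kcal/mol. The single points begin with a reaction energy in electronic energy between the separate, relaxed molecules of the two sides at B3LYP/6-31G(d)//B3LYP-D3(BJ)/def2-SVP in the gas phase that comes to 26.9 kcal/mol. Then comes a reaction energy in electronic energy between the separate, relaxed molecules of the two sides at M06-2X/6-31G(d)//B3LYP-D3(BJ)/def2-SVP in the gas phase that comes to 27.2 kcal/mol. Beside it stands a reaction energy in electronic energy between the separate, relaxed molecules of the two sides at M06-2X/6-311+G(d,p)//B3LYP-D3(BJ)/def2-SVP in the gas phase that comes to 23.1 kcal/mol. The step also has a reaction energy in electronic energy between the separate, relaxed molecules of the two sides at PBE0-D3(BJ)/def2-TZVP//B3LYP-D3(BJ)/def2-SVP in the gas phase that comes to 35.7 kcal/mol. The final value is a reaction energy in electronic energy between the separate, relaxed molecules of the two sides at ωB97X-D/def2-TZVP//B3LYP-D3(BJ)/def2-SVP in the gas phase that comes to 28.3 kcal/mol.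

How far does each barrier lie from the one at the level of the geometry? Taking the levels in that order again, in electronic energy in the gas phase, the change from B3LYP-D3(BJ)/def2-SVP to B3LYP/6-31G(d)//B3LYP-D3(BJ)/def2-SVP moves the barrier, counted from the reactant at its lowest located minimum, by 0.2 kcal/mol, which counts as about the same. For the second, in electronic energy in the gas phase, the change from B3LYP-D3(BJ)/def2-SVP to M06-2X/6-31G(d)//B3LYP-D3(BJ)/def2-SVP moves the barrier, counted from the reactant at its lowest located minimum, by 0.2 kcal/mol, which counts as about the same. For the third, in electronic energy in the gas phase, the change from B3LYP-D3(BJ)/def2-SVP to M06-2X/6-311+G(d,p)//B3LYP-D3(BJ)/def2-SVP lowers the barrier, counted from the reactant at its lowest located minimum, by 1.2 kcal/mol. For the fourth, in electronic energy in the gas phase, the change from B3LYP-D3(BJ)/def2-SVP to PBE0-D3(BJ)/def2-TZVP//B3LYP-D3(BJ)/def2-SVP raises the barrier, counted from the reactant at its lowest located minimum, by 3.9 kcal/mol. And for the fifth, in electronic energy in the gas phase, the change from B3LYP-D3(BJ)/def2-SVP to ωB97X-D/def2-TZVP//B3LYP-D3(BJ)/def2-SVP raises the barrier, counted from the reactant at its lowest located minimum, by 5.1 kcal/mol.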